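`N[c:2]1[nH][o:4][c:5](=[O:8])[cH:7]1`

Start with the ring of atoms in which the bonds change, and trace it with your finger: C2, C7, C5, O4. Four atoms, and you find them in the reactant `N[c:2]1[nH][o:4][c:5](=[O:8])[cH:7]1` as part of a ring of five, where O4 is bonded to C5 on one side and to the ring nitrogen on the other. C5 carries the outer oxygen O8, C7 carries a hydrogen, and C2 carries the amino group.

Now look at the product, `N[C@:2]1([CH:7]=[C:5]=[O:8])N[O:4]1`. What has happened to O4? It still holds its nitrogen, but its other partner is now C2. So C2-O4 forms and C5-O4 breaks. The five-membered ring is gone. In its place stands a ring of three atoms, made of C2, the nitrogen and O4, and from C2 hangs a chain that runs through C7 and C5 out to O8. In the drawing, C2-C7 drops to a single bond and C5-C7 rises to a double bond.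

That leaves you with things the drawing cannot tell. Do the two bonds at O4 change together or one after the other? Where on the path does the transition state lie? How high is the climb?

Two conventions, and then we walk. For the energies, the level is B3LYP-D3(BJ)/def2-SVP in the gas phase and the energies are given in electronic energy, unless something else is named; a barrier is counted from the minimum at the reactant end of the path. For the bonds, bond orders are Wiberg bond orders in the IAO basis and charges are IAO charges.

Take a point near the reactant end and keep your eye on O4 and its two carbon neighbours: at 25% of the stretch of the path in which the bonds change the electronic energy at B3LYP-D3(BJ)/def2-SVP in the gas phase is 44.5 kcal/mol above the minimum at the reactant end of the path, with C2-O4 at 2.11 Å (bond order 0.04), C5-O4 at 1.80 Å (0.59). Read the two distances side by side and then the two bond orders, and note for yourself where O4 is attached.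

What is the sequence, then? The calculation gives a clear statement: along the path C2-O4 lags behind C5-O4.

And where is the top? According to the calculation, the transition state lies at 62% of the stretch of the path in which the bonds change.

How high is it? For the top of this path the calculation gives a barrier of 65.3 kcal/mol in electronic energy above the minimum at the reactant end of the path at B3LYP-D3(BJ)/def2-SVP in the gas phase. A single-point energy on the same geometry gives a barrier of 63.9 kcal/mol in electronic energy above the minimum at the reactant end of the path at ωB97M-V/def2-TZVP//B3LYP-D3(BJ)/def2-SVP in the gas phase.

Now go on past the top, toward the product end. Look again at the same three atoms, O4 between C2 and C5, and ask which carbon holds the oxygen now and what the energy is there. The calculation gives the following for the three-membered ring as it closes: at 96% of the stretch of the path in which the bonds change the electronic energy at B3LYP-D3(BJ)/def2-SVP in the gas phase is 54.0 kcal/mol above the minimum at the reactant end of the path, with C2-O4 at 1.47 Å (bond order 0.81), C5-O4 at 2.38 Å (0.05).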